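Let us put on the board what the forecaster could see, and what not. It had the reaction `C[N:7](C)[CH2:8][C@H:3](N)[C:5]#N>>N[CH:3]=[CH2:8].C[N:7](C)[C:5]#N`, the list of bonds that change, and the question; it had no number from any calculation. The reactant is `C[N:7](C)[CH2:8][C@H:3](N)[C:5]#N`. In it N7 bears two methyl groups and is bonded to the methylene carbon C8; C8 is bonded to C3; C3 bears an amino group and the cyano carbon C5. On the product side we draw two molecules, `N[CH:3]=[CH2:8]` and `C[N:7](C)[C:5]#N`. Reading the drawings against each other, N7-C5 forms, C3-C5 breaks, C8-N7 breaks, and C3-C8 rises to a double bond. The reacting atoms N7, C8, C3 and C5 make a ring of four atoms at the transition state.

Now the reasoning from the structures alone. The forecaster reasoned that a four-centre fragmentation in so tight a ring should cost a great deal of energy. It thought that the lone pair on N7 could attack C5, and that the amino group on C3 would support the emerging double bond. The forecaster judged that these helps would not remove the cost of breaking two sigma bonds in the ring, and it expected a barrier in the middle of the range it knew for such eliminations. The forecaster pictured N7 becoming ammonium-like as it binds C5, and it reasoned that this would push C8-N7 apart. It therefore expected a new N7-C5 bond that is advanced yet clearly longer than in the product. It expected C8-N7 to be strongly stretched against its reactant length. With that bond largely gone and the alkene largely developed, the forecaster expected a late transition state.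

The energies are electronic energies at B3LYP-D3/TZVP in the gas phase, each side as the set optimised it, each molecule on its own: the energies and the saddle point come from the RGD1 data set, which assigned the saddle point to this reaction with a trained classifier and reports no path followed from it at a DFT level. Ours are the bond orders (Wiberg, IAO basis) and the IAO charges, at B3LYP-D3(BJ)/def2-SVP on the set's geometries.

We begin with the geometry of the four-membered ring. For the new bond, the optimised saddle point has an N7-C5 distance of 1.48 Å at the transition state. On this length, the forecast of 1.75 Å for N7-C5 is 0.27 Å longer than the calculated value. The bond from the methylene carbon to the amine nitrogen comes next, and here we find a C8-N7 distance of 2.15 Å. The forecast of 2.20 Å for C8-N7 is 0.05 Å longer than the calculated value and counts as a hit. The third side of the ring, where the cyano carbon leaves C3, shows a C3-C5 distance of 1.74 Å.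

Lengths are one reading; the bond orders are the other. The saddle point carries a bond order of 0.88 for N7-C5 and a bond order of 1.24 for C3-C8. For the two bonds that break, the bond order of C3-C5 at the transition state, 0.62, is larger than that of C8-N7, 0.38. Turned into shares of each bond's change between reactant and product: N7-C5 has made 73% of its change in bond order at the transition state, and C8-N7 has made 62% of its change in bond order. For the remaining one, C3-C5 has made 40% of its change in bond order. We can set that bond against each of the other two: at the transition state, C3-C5 is less advanced than N7-C5, and at the transition state, C3-C5 is less advanced than C8-N7. Averaging over the ring, the three forming and breaking bonds have made 58% of their change in bond order on average at the transition state. As to where the saddle point stands between the two sides, the blind forecast that the transition state would be late does not hold: the saddle point is central.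

That leaves the energies. Between the reactant and the two products the calculation finds a reaction energy of 15.6 kcal/mol. For the back reaction there is a reverse barrier above the separate products that comes to 55.8 kcal/mol. In the forward direction we write down a 71.4 kcal/mol barrier above the reactant. Against that height, the blind forecast of 85.0 kcal/mol for the barrier lies 13.6 kcal/mol over the calculated value.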